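Begin at the reactant end of the path, before any bond has started to change. What lies in front of you? Two separate molecules, and the reaction as drawn is `CC(=O)[N-:1]/[N+:9](C)=[N:7]/C.C/[CH:8]=[CH:5]/C>>CC(=O)[N:1]1[N:9](C)[N:7](C)[C@H:8](C)[C@H:5]1C`. The step drawn here, read from left to right, is a 1,3-dipolar cycloaddition of an azimine to an alkene.

Take the azimine, `C/[N:7]=[N+:9](\C)[N-:1]C(C)=O`, atom by atom. It holds an open chain of three nitrogens, N1, N9 and N7. Where are the formal charges? The negative charge stands on N1 and the positive charge on N9, the middle atom of the chain. N9 is joined to N1 by a single bond and to N7 by a double bond. And what do these three nitrogens carry? N1 bears an acetyl group, so a carbonyl carbon sits right next to the negative end. N9 bears a methyl group. N7 bears a methyl group as well. You can see that the two ends of the chain carry different groups: acetyl at N1, methyl at N7.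

Now the alkene, `C/[CH:8]=[CH:5]/C`, with its two methyl groups drawn trans across the double bond. Its reacting atoms are C8 and C5. C8 bears one methyl group and one hydrogen, and C5 bears the same pair.

Which bonds have to change? Read the product, `CC(=O)[N:1]1[C@H:5](C)[C@@H:8](C)[N:7](C)[N:9]1C`, and you find a five-membered ring of three nitrogens and two carbons. Follow the labels around it. Two new bonds form: N7-C8 joins one end of the nitrogen chain to one alkene carbon, and N1-C5 joins the other end to the other alkene carbon. N7-N9 drops to a single bond. C8-C5 drops to a single bond too. Does anything break outright? You will find no atom that loses a partner, and the three nitrogens stay connected in their original sequence. Both formal charges are gone from the product as drawn. What do the reacting atoms carry there? N1 keeps its acetyl group, N9 and N7 keep their methyl groups, and C8 and C5 each keep a methyl group and a hydrogen.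

How far a bond has come means the share that it has made of its change in Wiberg bond order between the path's two ends; energies are electronic, at B3LYP-D3(BJ)/def2-SVP, in the gas phase, counted from the complex of the two partners. 16.0 kcal/mol up to the saddle point, -26.9 kcal/mol from end to end of the path. The saddle point has N7-C8 at 2.11 Å (bond order 0.41) and N1-C5 at 2.11 Å (bond order 0.37). There the two forming bonds have come 40% of their way on the mean; in its class, 212 steps computed alike, the median is 38% and eight of ten lie between 34% and 42%: this step lies inside that span. Cut in two at their median reaction energy, -29.1 kcal/mol, these steps part so: the more downhill half has its saddle points at a median of 37%, the other half at 39%: in this class the bonds have come less far at the saddle points of the more downhill steps; this step is of the less downhill half. Its class beside two others computed alike, in the order of their median reaction energies; each gives that median and the median of how far the bonds have come at the saddle points: a 1,3-dipolar cycloaddition of a nitrile oxide to an alkene, 1,479 steps: -34.6 kcal/mol, 26%; this step's class, 212 steps: -29.1 kcal/mol, 38%; a loss of carbon dioxide from a 1,3,4-oxathiazol-2-one to a nitrile sulfide, 210 steps: +8.4 kcal/mol, 62%. Eight of ten or more of the steps of this step's class keep within 4 points of its median; allow for as much on a next step of the class; less far the more downhill that next step is. At the more reliable ωB97M-V/def2-TZVP the median reaction energy for the 1,3-dipolar cycloaddition of a nitrile oxide to an alkene would be about -45 kcal/mol in place of -34.6 kcal/mol. At ωB97M-V/def2-TZVP the median reaction energy for the loss of carbon dioxide from a 1,3,4-oxathiazol-2-one to a nitrile sulfide would be about +17 kcal/mol in place of +8.4 kcal/mol.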